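Read from the labels of `COC(=O)[N-:1][N+:6](C)=[CH2:9].CC(=O)[C:4](C)=[CH2:2]>>COC(=O)[N:1]1[N:6](C)[CH2:9][C@:4](C)(C(C)=O)[CH2:2]1`, two bonds have to form, C9-C4 and N1-C2, and no bond breaks. The step drawn here, read from left to right, is a 1,3-dipolar cycloaddition of an azomethine imine to an alkene. The azomethine imine is `COC(=O)[N-:1][N+:6](C)=[CH2:9]`. Its N1 carries a negative formal charge and the methoxycarbonyl group, while N6 carries a positive formal charge and a methyl group and is double-bonded to the methylene carbon C9. The alkene is `CC(=O)[C:4](C)=[CH2:2]`, in which the methylene carbon C2 is double-bonded to C4, and C4 carries a methyl group and an acetyl group. C9-N6 drops to a single bond, and C4-C2 drops to a single bond. The new bond C9-C4 joins the methylene end of the azomethine imine to the substituted alkene carbon, and the new bond N1-C2 joins the negatively charged nitrogen to the methylene end of the alkene. The product, `COC(=O)[N:1]1[N:6](C)[CH2:9][C@:4](C)(C(C)=O)[CH2:2]1`, is a neutral five-membered ring of N1, N6, C9, C4 and C2, and C4 is drawn in it as a stereocentre of one configuration. All barriers rest on electronic energies from B3LYP-D3(BJ)/def2-SVP; as its zero a barrier has the separated molecules; the structures are the gas-phase ones throughout, and a solvent model is laid on them in single-point calculations. In the gas phase this step's barrier is 2.5 kcal/mol; in a conductor-like polarizable continuum model of acetonitrile it is 4.8 kcal/mol; the shift with the change of medium is +2.3 kcal/mol. Across the 221 steps counted in this class, the median of the shifts is +3.0 kcal/mol, and +1.4 kcal/mol to +5.1 kcal/mol is the span of eight in ten; this step, itself counted, lies within that span. If a further step of this class is in question, to get the barrier in the conductor-like model of acetonitrile, add 3.0 kcal/mol to the one in the gas phase, the margin being 2.1 kcal/mol, the span's greatest distance from the median; the margin is as wide as the shift scatters in the class and says nothing of a model's accuracy; more than half of the median shift is margin here (2.1 kcal/mol of 3.0 kcal/mol): the direction carries to a further step, the size much less so. With this step's own numbers the rule reads 2.5 kcal/mol plus 3.0 kcal/mol, or 5.5 kcal/mol; computed in the conductor-like model of acetonitrile, the barrier is 4.8 kcal/mol, and that leaves 0.7 kcal/mol, inside the margin; without the 3.0 kcal/mol of the rule the gap is 2.3 kcal/mol. This step's numbers are for its exo transition state.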